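`Fc1cccc(-c2cn[c:2]([N:3]=[N+:5]=[N-:8])[n:1]c2)c1`

Does N1-N8 have to be made, and does any bond have to be broken, in `Fc1cccc(-c2cn[c:2]([N:3]=[N+:5]=[N-:8])[n:1]c2)c1>>Fc1cccc(-c2cn[c:2]3[n:3][n:5][n:8][n:1]3c2)c1`?

The step drawn here, read from left to right, is an azide-tetrazole ring closure.

N1-N8 forms, and it is the one new bond of the drawing. No bond breaks as drawn.

What is the molecule on the left? `[N-:8]=[N+:5]=[N:3][c:2]1ncc(-c2cccc(F)c2)c[n:1]1` is a pyrimidine: a six-membered ring with two nitrogens, one of them N1, and both of them bonded to C2. The azide group stands on C2 and is bound to it through N3. Its chain runs from N3 through N5 to the terminal N8, with a formal plus charge on N5 and a formal minus charge on N8. The ring carbon para to C2 bears a fluorophenyl group, with the fluorine meta to the link between the two rings.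

What stands at the two atoms that become joined? On the left, N1 has two neighbours, C2 and a ring carbon bearing hydrogen, and N8 has N5 as its sole neighbour. On the right, N1 has three neighbours and N8 has two.

What is the molecule on the right? `Fc1cccc(-c2cn[c:2]3[n:3][n:5][n:8][n:1]3c2)c1` is a neutral fused bicycle with no formal charges. A five-membered ring of one carbon and four nitrogens is fused to the six-membered ring. The two rings share C2 and N1.

What becomes of the link between the azide group and the ring? On the left, C2-N3 is a single bond. On the right, C2-N3 gains double-bond character as a bond of the new ring.

By reaction energy is meant the difference between the reactant and the product, each at its lowest located minimum; one set of geometries, optimised at B3LYP-D3(BJ)/def2-SVP, serves both levels; the comparison is of electronic energies in the gas phase.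

From M06-2X/def2-TZVP to ωB97M-V/def2-TZVP this step's reaction energy goes from 3.4 kcal/mol to 1.1 kcal/mol: a shift of -2.3 kcal/mol.

Among the 401 steps counted for this class, the median shift is -2.4 kcal/mol, with eight of ten between -2.9 kcal/mol and -2.2 kcal/mol; this step, one of those counted, lies inside that span.

On a further step of the class, the estimate of the reaction energy at ωB97M-V/def2-TZVP is the value at M06-2X/def2-TZVP less 2.4 kcal/mol, allowing 0.5 kcal/mol, that span's farthest reach from its median; it is the shift's spread that the margin measures: how near either level comes to the true value is another matter.

This step by the rule: 3.4 kcal/mol less 2.4 kcal/mol comes to 1.0 kcal/mol; the value computed at ωB97M-V/def2-TZVP is 1.1 kcal/mol, a gap of 0.1 kcal/mol, inside the margin.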